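At the reactant end of the path, before any bond has started to change, there are two separate molecules, `O=c1cccco1` and `C=CC1CC1`. The first is a pyrone: a six-membered ring of five carbons and one oxygen, with a carbonyl group on a carbon next to that oxygen, so the ring holds a cyclic ester. The second is a cyclopropane ring carrying a vinyl group. With the reacting atoms labelled, the whole change is `O=c1o[cH:1][cH:3][cH:6][cH:7]1.C1CC1[CH:2]=[CH2:4]>>O=C1O[C@H:1]2[CH:3]=[CH:6][C@@H:7]1[CH2:4][C@H:2]2C1CC1`. The step drawn here, read from left to right, is a Diels-Alder reaction of a 2-pyrone with an alkene.

Take the pyrone as a synthetic chemist reads it, going round the ring and noting what is attached to what. Four ring carbons carry one hydrogen each, and they run in a line: C1, C3, C6, C7. C1 is bonded to the ring oxygen. C7 is bonded to the carbonyl carbon. C3 and C6 stand between these two ends and carry nothing but their hydrogens. In the form with localised bonds, C3-C1 and C7-C6 are the double bonds, and C6-C3 is the single bond between them.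

Now the alkene. C4-C2 is its double bond. C2 carries one hydrogen and the cyclopropyl group. C4 is a methylene end, with two hydrogens and no other group.

Two bonds form. C7-C4 forms, joining the ring carbon beside the carbonyl carbon to the methylene end. C1-C2 forms, joining the ring carbon on the oxygen to the alkene carbon with the cyclopropyl group. No bond breaks as drawn. C3-C1 drops to a single bond, C7-C6 drops to a single bond, and C4-C2 drops to a single bond. C6-C3 rises to a double bond.

The result is `O=C1O[C@H:1]2[CH:3]=[CH:6][C@@H:7]1[CH2:4][C@H:2]2C1CC1`, a bridged cyclic ester. C1 and C7 are its bridgeheads, each still carrying one hydrogen, and three two-atom bridges link them: C3 and C6, now joined by the one double bond of the new skeleton; the ring oxygen and the carbonyl carbon; and C2 and C4. The cyclopropyl group stays on C2, right beside the bridgehead C1 that bears the oxygen. The product is drawn with defined stereocentres at C1, C7 and C2.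

At B3LYP-D3(BJ)/def2-SVP in the gas phase: electronic energies, counted from the complex of the two partners; a bond's progress is the share made of its change in Wiberg bond order between the path's two ends. 23.9 kcal/mol is the barrier, -19.2 kcal/mol the reaction energy. At the saddle point C7-C4 measures 2.21 Å (bond order 0.39) and C1-C2 measures 2.20 Å (bond order 0.38). 40%: so far, on the mean, the two forming bonds have come at the saddle point; over 181 steps of the class, computed alike, the median is 40%, and the middle eight tenths run from 37% to 43%: this step lies inside that span. Up to a reaction energy of -14.4 kcal/mol, their median, these steps make up the more downhill half, with saddle points at a median of 40%; the other half at 41%: within a point of each other: in this class the two halves do not part; this step is of the more downhill half. From class to class: of the 167 classes computed alike, the third whose median reaction energies are the most downhill (-107.9 kcal/mol to -35.0 kcal/mol) has its classes' saddle points at a median of 26%, the middle third 39%, the third at the uphill end (-7.8 kcal/mol to +38.4 kcal/mol) 51%; this step's class, at -14.4 kcal/mol, is of the middle third; for related steps textbooks know this direction, the more downhill the earlier the saddle point, as the Hammond postulate. Eight of ten or more of the steps of this step's class keep within 3 points of its median; allow for as much on a next step of the class. At the more reliable ωB97M-V/def2-TZVP the median reaction energy for this step's class would be about -21 kcal/mol in place of -14.4 kcal/mol.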